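`N=[C:2]=[CH2:8].N#C[C:1](=O)[NH2:7]`

Four atoms, C1, N7, C2 and C8, make up the ring in which the bonds of this step change. The reaction as drawn is `N=[C:2]=[CH2:8].N#C[C:1](=O)[NH2:7]>>[H]/N=[C:2](/[CH2:8][C:1](=O)C#N)[NH2:7]`.

The left side has two molecules. In `N=[C:2]=[CH2:8]`, C2 is the central carbon of a chain of three atoms: it has a double bond to the methylene end C8 and a double bond to a nitrogen that bears one hydrogen. In `N#C[C:1](=O)[NH2:7]`, C1 is a carbonyl carbon with three neighbours: the oxygen, the carbon of the cyano group and the amino nitrogen N7. The right side has one molecule, `[H]/N=[C:2](/[CH2:8][C:1](=O)C#N)[NH2:7]`. There, C2 bears N7 as an amino group and is still doubly bonded to the nitrogen with its hydrogen, and the methylene carbon C8 links C2 to C1. The oxygen and the cyano group stay on C1 in the drawn structures.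

Reading the two sides against each other gives the list of changes. The amino nitrogen N7 has moved from C1 to C2, and C8 has taken its place on C1. So C8-C1 forms, C2-N7 forms, C1-N7 breaks, and C8-C2 drops to a single bond. Each of these four bonds is one side of the ring.

Charges are IAO charges and bond orders are Wiberg bond orders in the IAO basis. Three questions are open. Where on the path does the transition state lie? How high is the barrier to it? And do the bonds around the ring change together or one after the other?

Barriers are counted from the complex of the two partners; unless something else is named they are given in electronic energy, in the gas phase, at B3LYP-D3(BJ)/def2-SVP. The saddle point comes next, and the ring atoms are what to look at there: the distances C8-C1, C2-N7 and C1-N7 with their bond orders. The transition state lies at 43% of the stretch of the path in which the bonds change, and judged by how far the bond changes have come, the transition state is central. At 43% of the stretch of the path in which the bonds change the electronic energy at B3LYP-D3(BJ)/def2-SVP in the gas phase is 51.5 kcal/mol above the complex of the two partners, with C8-C1 at 1.75 Å (bond order 0.65), C2-N7 at 2.13 Å (0.30), C1-N7 at 1.54 Å (0.82). The climb to this structure comes out as a barrier of 51.5 kcal/mol in electronic energy above the complex of the two partners at B3LYP-D3(BJ)/def2-SVP in the gas phase. Beside it stands a barrier of 50.9 kcal/mol in electronic energy above the complex of the two partners at ωB97M-V/def2-TZVP//B3LYP-D3(BJ)/def2-SVP in the gas phase.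

The remaining question concerns the sequence around the ring. Along the path C8-C1 changes before C2-N7, and along the path C1-N7 lags behind C8-C1. Along the path C2-N7 and C1-N7 change together. Each bond can also be placed on the path by the point at which its change reaches the midpoint. C8-C1 is half changed at 34% of the stretch of the path in which the bonds change; C2-N7 is half changed at 55% of that stretch; C1-N7 is half changed at 58% of that stretch. How many stages does the path have? The path runs in one stage.

Then the ring can be read once more, at the same three bonds. At 99% of the stretch of the path in which the bonds change the electronic energy at B3LYP-D3(BJ)/def2-SVP in the gas phase is 3.6 kcal/mol below the complex of the two partners, with C8-C1 at 1.53 Å (bond order 0.96), C2-N7 at 1.41 Å (1.09), C1-N7 at 2.33 Å (0.06). The point at 99% of that stretch is not the path's end: its energy stands 10.6 kcal/mol above the minimum at the product end of the path. The calculation gives a reaction energy in electronic energy between the minima at the two ends of the path at B3LYP-D3(BJ)/def2-SVP in the gas phase that comes to -14.2 kcal/mol.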